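Bonds to make and break in `CC(=O)[C:5](/[CH:1]=[CH:4]\[CH:2]=[CH:7]\C)=[C:6]=O>>CC(=O)[C:5]1=[CH:1][CH:4]=[CH:2][C@@H:7](C)[C:6]1=O`: C6-C7 forms and no bond breaks outright, while the double bonds move along the chain. C6-C5 drops to a single bond, C5-C1 rises to a double bond, C1-C4 drops to a single bond, C4-C2 rises to a double bond, and C2-C7 drops to a single bond.

The reactant is an open-chain ketene joined to a diene. C6 is the ketene's central carbon and carries the oxygen. C5 is its outer carbon and carries an acetyl group as well as the diene, which is attached through C1. The diene is the run of four carbons from C1 to C7. C1, C4 and C2 each carry one hydrogen. C7, the diene's end carbon, carries one hydrogen and a methyl group. Note for later: C6 and C7 start with four carbons between them along the chain.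

The product is a cyclic dienone whose new ring has six carbons. C6 is now a ring ketone carbon, and C7 is a saturated stereocentre.

For this reaction's class there is a card (a summary in numbers, counted over reactions of one class), made from 33 reactions that we computed ourselves; as drawn, each is a six-electron ring closure of a dienylketene to a cyclohexa-2,4-dienone; all of them start from a dienylketene with an (E) methyl group on the diene's end carbon and a group on the ketene's outer carbon. The setting: electronic energy, ωB97M-V/def2-TZVP//B3LYP-D3(BJ)/def2-SVP, the gas phase; a barrier is measured from the minimum at the reactant end of the path. Eight of ten barriers of the card lie between 4.7 kcal/mol and 10.9 kcal/mol; the median is 8.9 kcal/mol. Estimating each member by the median of all the others gives a mean absolute error of 1.6 kcal/mol, and 67% of the members come out within two kcal/mol. Left out in its turn, this reaction is given 8.9 kcal/mol. Computed for this reaction itself, the barrier is 9.9 kcal/mol. This barrier lies inside the span in which eight of ten of the card's barriers lie. The estimate is 1.0 kcal/mol too low; this miss is smaller than the card's mean error, 1.6 kcal/mol. At the saddle point, the card has C6-C7 between 2.16 Å and 2.32 Å in eight of ten reactions and estimates 2.23 Å; calculated: 2.18 Å.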